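Which groups sit at the reacting atoms, as drawn in `C/[N+:4]([CH2-:2])=[CH:9]/[C:1](C)=O.N#CC[CH:8]=[CH2:3]>>C[N:4]1[CH2:2][CH2:3][C@@H:8](CC#N)[C@@H:9]1[C:1](C)=O`? Two molecules stand on the left. In `[CH2-:2]/[N+:4](C)=[CH:9]\[C:1](C)=O` the chain runs from C2, a methylene carbon with a formal negative charge, to N4, a nitrogen with a formal positive charge and a methyl group, and on by a double bond to C9. C9 holds one hydrogen and the acetyl group, whose carbonyl carbon is C1, so a carbonyl group stands directly next to a reacting atom. In `[CH2:3]=[CH:8]CC#N` a double bond joins C3, an unsubstituted methylene end, to C8, which holds one hydrogen and a cyanomethyl group. One methylene stands between C8 and the cyano group.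

What class of step do these two partners make?

As drawn, from left to right, this step is a 1,3-dipolar cycloaddition of an azomethine ylide to an alkene.

Which atoms take part? N4 sits between C2 and C9, so the ylide offers C2 and C9 as its two ends. The alkene offers C3 and C8.

Which bonds change between these atoms? Two bonds form. C9-C8 forms between the acetyl-bearing carbon of the ylide and the cyanomethyl-bearing carbon of the alkene, and C2-C3 forms between the two methylene ends. C8-C3 and N4-C9 each drop to a single bond. C9-C1 and C2-N4 are drawn single on both sides of the arrow. The carbonyl group and the cyano group are drawn unchanged on both sides.

What does the product hold? The structure `C[C:1](=O)[C@H:9]1[C@H:8](CC#N)[CH2:3][CH2:2][N:4]1C` has a saturated five-membered ring of four carbons and one nitrogen. Going round it from N4, one meets C2, C3, C8 and C9, and C9 is bonded back to N4. Every bond of this ring is drawn single. The methyl group stays on N4, the acetyl group on C9 and the cyanomethyl group on C8, so the acetyl and cyanomethyl groups now stand on neighbouring ring carbons. C2 and C3 are ring methylenes with two hydrogens each. C8 and C9 each keep one hydrogen, and both are drawn as stereocentres.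

What shape does the transition state of this step take? It is endo, with the acetyl carbonyl group s-cis to the reacting N4-C9 double bond.

How far a bond has come means the share that it has made of its change in Wiberg bond order between the path's two ends; energies are electronic, at B3LYP-D3(BJ)/def2-SVP, in the gas phase, counted from the complex of the two partners. This step's barrier is 8.9 kcal/mol and its reaction energy -37.0 kcal/mol. At the saddle point C9-C8 measures 2.55 Å (bond order 0.23) and C2-C3 measures 2.17 Å (bond order 0.40).

The 258 steps of its class, computed alike, have a median of 27% for how far the two forming bonds have come at the saddle point, and eight of ten lie between 20% and 30%; here it is 31% on the mean: this step lies at the upper edge of that span, within a point of its end. Of these steps the half with a reaction energy of -43.0 kcal/mol or under has its saddle points at a median of 26%, the other half at 27%: within a point of each other: in this class the two halves do not part; this step is of the less downhill half. Three classes, computed alike and ordered by their median reaction energies, each with that median and, behind it, the median of how far the bonds have come at its saddle points: this step's own class, 258 steps: -43.0 kcal/mol, 27%; 54 steps of the kind a ring closure of an alpha-diazoimine to a 1,2,3-triazole: -22.4 kcal/mol, 20%; 44 steps of the kind a loss of carbon dioxide from a 1,3,4-oxathiazol-2-one to a nitrile sulfide: +8.6 kcal/mol, 62%. In this step's class the bonds have come within 7 points of the class's median in eight of ten or more of the steps: so much to allow for on a next step of the class.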